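The question is what the barrier of this step comes to, and what becomes of that number when the level of theory or the medium is changed.

The step as drawn is `C[N-:6][N+:7]#[C:4]c1ccccc1.CC[C:9]#[CH:2]>>CC[c:9]1[n:6](C)[n:7][c:4](-c2ccccc2)[cH:2]1`. On the left, N6 carries a methyl group and a formal negative charge, and its neighbour N7 carries a formal positive charge. N7 is joined by a triple bond to C4, which carries a phenyl group. In the second partner, C9 bears an ethyl group and C2 is the terminal carbon with its hydrogen; C2-C9 is drawn as a triple bond. As drawn, from left to right, this step is a 1,3-dipolar cycloaddition of a nitrile imine to an alkyne. Two bonds form, C4-C2 and N6-C9. The drawn product has a five-membered ring in which N6 is bonded to N7 and C9, and C2 to C4 and C9. In that ring C9 keeps the ethyl group, N6 the methyl group, C4 the phenyl group and C2 its hydrogen.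

Four things are open. How high is the saddle point above the complex of the partners? What happens to that height on the same geometries at other levels? Does a continuum medium move it? Where does the step end?

For the energies, unless something else is named, an energy here is an electronic energy at ωB97M-V/def2-TZVP on geometries from B3LYP-D3(BJ)/def2-SVP in the gas phase and a barrier is counted from the complex of the two partners. The calculation gives the step a 13.4 kcal/mol barrier above the complex of the two partners, in electronic energy at ωB97M-V/def2-TZVP//B3LYP-D3(BJ)/def2-SVP in the gas phase.

Now the level of theory. The barrier in electronic energy above the complex of the two partners in the gas phase, always with the saddle point and the minima on both sides as optimised at B3LYP-D3(BJ)/def2-SVP, comes to 12.0 kcal/mol at B3LYP-D3(BJ)/def2-SVP, 13.4 kcal/mol at M06-2X/6-311+G(d,p), 13.6 kcal/mol at M06-2X/def2-TZVP, 11.5 kcal/mol at PBE0-D3(BJ)/def2-TZVP and 13.4 kcal/mol at ωB97M-V/def2-TZVP. Set against the level of the geometries themselves, from B3LYP-D3(BJ)/def2-SVP to M06-2X/6-311+G(d,p)//B3LYP-D3(BJ)/def2-SVP the barrier, counted from the complex of the two partners, rises by 1.4 kcal/mol; both barriers are in electronic energy in the gas phase. In the next comparison, from B3LYP-D3(BJ)/def2-SVP to M06-2X/def2-TZVP//B3LYP-D3(BJ)/def2-SVP the barrier, counted from the complex of the two partners, rises by 1.6 kcal/mol; both barriers are in electronic energy in the gas phase. In the third, from B3LYP-D3(BJ)/def2-SVP to PBE0-D3(BJ)/def2-TZVP//B3LYP-D3(BJ)/def2-SVP the barrier, counted from the complex of the two partners, moves by 0.5 kcal/mol: the two values count as about the same; both barriers are in electronic energy in the gas phase.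

Last comes the medium. The barrier, counted from the complex of the two partners, moves by 0.2 kcal/mol on the way from the gas phase into a conductor-like polarizable continuum model of acetonitrile, at B3LYP-D3(BJ)/def2-SVP, in electronic energy: the two values count as about the same. Next, the barrier, counted from the complex of the two partners, moves by 0.6 kcal/mol on the way from the gas phase into the SMD (solvation model based on density) continuum model of acetonitrile, at B3LYP-D3(BJ)/def2-SVP, in electronic energy: the two values count as about the same. For the other solvent, the barrier, counted from the complex of the two partners, moves by 0.1 kcal/mol on the way from the gas phase into a conductor-like polarizable continuum model of toluene, at B3LYP-D3(BJ)/def2-SVP, in electronic energy: the two values count as about the same. Finally, the barrier, counted from the complex of the two partners, moves by 0.2 kcal/mol on the way from the gas phase into the SMD (solvation model based on density) continuum model of toluene, at B3LYP-D3(BJ)/def2-SVP, in electronic energy: the two values count as about the same.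

The path ends at the ring of `CCc1cc(-c2ccccc2)nn1C`. The step has a reaction energy that comes to -104.6 kcal/mol between the minima at the two ends of the path, in electronic energy at B3LYP-D3(BJ)/def2-SVP in the gas phase. The step shows a reaction energy that comes to -108.8 kcal/mol between the minima at the two ends of the path, in electronic energy at ωB97M-V/def2-TZVP//B3LYP-D3(BJ)/def2-SVP in the gas phase.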